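The six-membered ring of `[CH:6]1=[CH:1][C@H:7](C2CC2)[N:5]=[N:8][CH2:4]1` holds an azo linkage and a carbon-carbon double bond. N5 is bonded to C7, which carries a cyclopropyl group, and N8 is bonded to C4, an unsubstituted methylene carbon. C7 is attached to C1 and C4 to C6, the two carbons of the ring's double bond. The two bonds that break are C7-N5 and C4-N8. N8-N5 rises to a triple bond, C7-C1 and C6-C4 each rise to a double bond, and C1-C6 drops to a single bond. The products are dinitrogen, `N#N`, and the diene `[CH2:4]=[CH:6]/[CH:1]=[CH:7]\C1CC1`, which has the cyclopropyl group on C7 at one end of its chain and C4 as the methylene carbon at the other.

From these structures one would expect a pericyclic process. The forecaster reasoned that electrons would move in a closed cycle, and it expected a single transition state with no intermediate. The forecaster argued that forming dinitrogen and a conjugated diene should make the step strongly downhill, and it concluded that the transition state should be early. The forecaster reasoned that the stable leaving fragment should make the extrusion easy next to ordinary cycloreversions, and it judged that the cyclopropyl group should lower the barrier. The forecaster pictured electron deficiency or radical character developing at C7 and spreading into the bent bonds of the cyclopropyl ring. It expected C7-N5 to stretch ahead of C4-N8 on a path that would stay concerted.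

The calculation follows the path from the ring to the two products. Unless something else is named, an energy here is an electronic energy at B3LYP-D3(BJ)/def2-SVP in the gas phase, and a barrier is counted from the minimum at the reactant end of the path. By bond order is meant the Wiberg bond order in the IAO basis. What there is to look at along the path is the pair of carbon-nitrogen bonds, their lengths and their bond orders. 1% into the stretch of the path in which the bonds change, the electronic energy at B3LYP-D3(BJ)/def2-SVP in the gas phase stands at 2.5 kcal/mol above the minimum at the reactant end of the path; C7-N5 is 1.57 Å long (bond order 0.88), C4-N8 is 1.54 Å long (0.92).

Where on the path does the transition state lie? The transition state comes at 30% of the stretch of the path in which the bonds change. The blind forecast that the transition state would be early holds: judged by how far the bond changes have come, the transition state is early.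

How high is that point? The calculation gives a barrier in electronic energy above the minimum at the reactant end of the path at B3LYP-D3(BJ)/def2-SVP in the gas phase that comes to 10.9 kcal/mol. Beside it stands a barrier in electronic energy above the minimum at the reactant end of the path at ωB97M-V/def2-TZVP//B3LYP-D3(BJ)/def2-SVP in the gas phase that comes to 14.6 kcal/mol. On the height of the saddle point, the blind forecast of 32.0 kcal/mol for the barrier in electronic energy above the minimum at the reactant end of the path at B3LYP-D3(BJ)/def2-SVP in the gas phase lies 21.1 kcal/mol over the calculated value.

Do the two carbon-nitrogen bonds change one after the other? At the transition state, C7-N5 and C4-N8 are about equally far along. C7-N5 is half changed at 36% of the stretch of the path in which the bonds change, and C4-N8 is half changed at 37% of that stretch. The blind forecast that C7-N5 would change before C4-N8 along the path does not hold: along the path C7-N5 and C4-N8 change together.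

Past the transition state, the same pair of bonds comes back into view, now on the product side of the path. 74% into the stretch of the path in which the bonds change, the electronic energy at B3LYP-D3(BJ)/def2-SVP in the gas phase stands at 9.9 kcal/mol below the minimum at the reactant end of the path; C7-N5 is 2.27 Å long (bond order 0.12), C4-N8 is 2.27 Å long (0.13). Seen over the whole path, the blind forecast that the path would run in one stage holds: the path has a single stage.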